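Question: which bonds have to be made and broken in `C1CC1[C:6]([CH:4]=[CH2:1])=[O:2].C1C[CH:9]=[CH:3]1>>C1CC1[C:6]1=[CH:4][CH2:1][C@H:3]2CC[C@H:9]2[O:2]1`, and what is each molecule on the two sides?

As drawn, from left to right, this step is a hetero-Diels-Alder reaction of a heterodiene with an alkene.

C1-C3 and O2-C9 have to be made: these are the two bonds that form. No two atoms bonded on the left stand apart on the right. C1-C4, C6-O2 and C3-C9 are drawn double on the left, and each drops to a single bond on the right, while C4-C6 rises to a double bond.

The molecule `[CH2:1]=[CH:4][C:6](=[O:2])C1CC1` is cyclopropyl vinyl ketone. Its carbonyl carbon C6 carries O2, the cyclopropyl ring and the vinyl group, whose inner carbon is C4 and whose methylene end is C1. The partner `[CH:9]1=[CH:3]CC1` is cyclobutene, in which C3 and C9 are the two alkene carbons, each bearing one hydrogen and one ring methylene group. The product `[CH:4]1=[C:6](C2CC2)[O:2][C@@H:9]2CC[C@@H:3]2[CH2:1]1` is bicyclic: a ring of six atoms, O2, C6, C4, C1, C3 and C9, shares its C3-C9 edge with a ring of four carbons. In that product the cyclopropyl ring stands on C6, and O2 links C6 to C9. C3 and C9 are drawn as stereocentres.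

The energies are electronic, in the gas phase; by reaction energy is meant the difference between the separate, relaxed molecules of the two sides; one set of geometries, optimised at B3LYP-D3(BJ)/def2-SVP, serves both levels. The reaction energy of this step is -34.6 kcal/mol at B3LYP-D3(BJ)/def2-SVP, -27.1 kcal/mol at B3LYP-D3(BJ)/def2-TZVP, a shift of +7.5 kcal/mol. For this class (174 counted steps), the median shift is +7.1 kcal/mol and eight of ten fall between +6.6 kcal/mol and +7.9 kcal/mol; this step, one of those counted, lies inside that span. As to a further step of the class, add 7.1 kcal/mol to its reaction energy at B3LYP-D3(BJ)/def2-SVP to estimate the one at B3LYP-D3(BJ)/def2-TZVP, usually to within 0.8 kcal/mol, that span's farthest reach from its median; it is the shift's spread that the margin measures: how near either level comes to the true value is another matter. On this step: -34.6 kcal/mol plus 7.1 kcal/mol gives -27.5 kcal/mol; the calculation at B3LYP-D3(BJ)/def2-TZVP has -27.1 kcal/mol; the difference, 0.4 kcal/mol, is inside the margin.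

How often such an estimate holds was counted on some computed cases of the class; for further cases it may hold less often.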